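`C[Si:6](C)(C)[C@@H:7]1[CH:1]=[CH:9][CH:5]=[C:2]1Cl`

Si6-C1 forms and Si6-C7 breaks, and you can read both changes off the labelled reaction: `C[Si:6](C)(C)[C@@H:7]1[CH:1]=[CH:9][CH:5]=[C:2]1Cl>>C[Si:6](C)(C)[C@H:1]1[CH:7]=[C:2](Cl)[CH:5]=[CH:9]1`. The step drawn here, read from left to right, is a [1,5]-sigmatropic shift of a silyl group around a cyclopentadiene ring.

What do you have on the left? The reactant is a five-membered carbon ring, a cyclopentadiene, with one saturated ring carbon, C7. Walk round the ring from there and you meet C1, C9, C5 and C2, and then you are back at C7. The two ring double bonds lie between C1 and C9 and between C5 and C2. C7 bears one hydrogen and a trimethylsilyl group, whose silicon is Si6. C1, C9 and C5 each bear one hydrogen, and C2 bears the chlorine.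

C7 has two ring neighbours, so which one receives the silicon? It is C1, the neighbour with a hydrogen on it, and C2 with its chlorine keeps its distance from Si6. Si6-C7 breaks, and Si6-C1 forms. The three methyl groups stay on Si6 on both sides of the arrow.

What is new on the right? The product is again a cyclopentadiene, and now C1 is its saturated carbon, bearing one hydrogen and the trimethylsilyl group. C7-C2 rises to a double bond, and so does C9-C5. C1-C9 and C5-C2 each drop to a single bond. C7 now bears only its hydrogen. Chlorine remains on C2, which was bonded directly to the saturated carbon on the left and is now separated from it by C7. Each side is drawn with one stereocentre: C7 on the left, C1 on the right.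

Both barriers are electronic energies in the gas phase, counted from the reactant at its lowest located minimum, on geometries from B3LYP-D3(BJ)/def2-SVP. 16.2 kcal/mol at B3LYP/def2-SVP, 15.9 kcal/mol at B3LYP-D3(BJ)/def2-SVP: this step's barrier moves by -0.3 kcal/mol between the two. The class's own record, 212 steps computed alike: a median move of -0.4 kcal/mol, eight of ten from -1.1 kcal/mol to +0.4 kcal/mol: this step lies inside that span. A small median move, -0.4 kcal/mol: on a next step of this class computed alike allow for 0.8 kcal/mol around the barrier at B3LYP/def2-SVP with the median added: so near the sum came to the barrier at B3LYP-D3(BJ)/def2-SVP in eight of ten or more of these steps. This step's own sum, 15.8 kcal/mol, misses its barrier at B3LYP-D3(BJ)/def2-SVP by 0.1 kcal/mol: within the allowance.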